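On seeing the two structures, the forecaster thought of a swap of two neighbours across one carbon-carbon bond. Let us put the structures on the board: the reactant is `C[NH:1][CH:8](C)[C:7](N)(N)[OH:2]` and the product is `C[NH:1][C:7](N)(N)[CH:8](C)[OH:2]`. The methylamino nitrogen N1 sits on C8, which also bears a methyl group. The hydroxyl oxygen O2 sits on C7, which also bears two amino groups. In the product the two have changed places. We read off the changes bond by bond: C8-N1 breaks, C7-O2 breaks, C7-N1 forms, C8-O2 forms. The four reacting atoms make a ring of four at the transition state.

Now the reasoning from the structures alone. The forecaster reasoned that a swap through four centres should be costly in itself, since the overlap in such an array would be poor. It thought that two strong single bonds would have to be partly given up at once. The forecaster argued that the two amino groups on C7 should soften this, because their lone pairs could take up the positive charge that would develop on C7 as the oxygen departs. It pictured the oxygen moving toward C8 with partial negative charge, and it expected the lone pair on N1 to help at C8. The forecaster concluded that the barrier should come out below that of an unassisted shift of this kind, yet that it would remain a hard step. The forecaster judged that the two sides should lie close in energy, so that the transition state should sit midway. For the two forming bonds it expected distances between a full bond and a mere contact. It expected the forming bond from nitrogen to C7 to be the longer of the two.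

We turn to the computed geometry, and we start with the two bonds that are given up. At the start the optimised structure has C7-O2 at 1.42 Å at the reactant end of the path and C8-N1 at 1.46 Å. At the saddle point we find C7-O2 at 2.26 Å at the transition state and C8-N1 at 2.00 Å. Next comes the new link from nitrogen, for which the saddle point shows C7-N1 at 2.31 Å. The forecast of 2.05 Å for C7-N1 came out 0.26 Å too short. For the new link from oxygen the same structure has C8-O2 at 1.93 Å. On this distance, the forecast of 2.00 Å for C8-O2 came out 0.07 Å too long, which counts as a hit.

How far has each bond come? A word on the bookkeeping: the charges are IAO charges and the bond orders are of Wiberg's kind, in the IAO basis. Of the breaking pair, C7-O2 has covered 91% of the way to its product bond order at the transition state, and C8-N1 has covered 62% of the way to its product bond order. Of the forming pair, C8-O2 has covered 40% of the way to its product bond order, and C7-N1 has covered 18% of the way to its product bond order. Over the whole set, the four forming and breaking bonds have made 53% of their change in bond order on average. As to where the saddle point lies, the blind forecast that the transition state would be central holds: this is a central transition state.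

The charges on the two migrating atoms can be followed in the same way. Oxygen goes from -0.56 e on O2 at the reactant end of the path to -0.79 e on O2 at the transition state. Nitrogen goes from -0.41 e on N1 at the reactant end of the path to -0.57 e on N1 at the transition state.

What remains is the height, and for that we need a convention: the level is B3LYP-D3(BJ)/def2-SVP in the gas phase and the energies are given in electronic energy, unless something else is named; a barrier is counted from the minimum at the reactant end of the path. Between the two ends the calculation finds a 4.1 kcal/mol reaction energy in electronic energy between the minima at the two ends of the path at B3LYP-D3(BJ)/def2-SVP in the gas phase. Single points on the same geometries yield a barrier in electronic energy above the minimum at the reactant end of the path at M06-2X/def2-TZVP//B3LYP-D3(BJ)/def2-SVP in the gas phase that comes to 91.5 kcal/mol. A second such check gives a barrier in electronic energy above the minimum at the reactant end of the path at ωB97M-V/def2-TZVP//B3LYP-D3(BJ)/def2-SVP in the gas phase that comes to 89.0 kcal/mol. The climb on the optimisation surface itself is a barrier in electronic energy above the minimum at the reactant end of the path at B3LYP-D3(BJ)/def2-SVP in the gas phase that comes to 84.8 kcal/mol. The blind forecast of 58.0 kcal/mol for the barrier in electronic energy above the minimum at the reactant end of the path at B3LYP-D3(BJ)/def2-SVP in the gas phase came out 26.8 kcal/mol too low.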